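`C[N-:7][N+:4]#[C:5]c1ccc(F)cc1.c1csc([C:1]#[CH:6])c1>>C[n:7]1[n:4][c:5](-c2ccc(F)cc2)[cH:6][c:1]1-c1cccs1`

`C[N-:7][N+:4]#[C:5]c1ccc(F)cc1.COC[C:1]#[CH:6]>>COC[c:1]1[n:7](C)[n:4][c:5](-c2ccc(F)cc2)[cH:6]1`

One class holds both reactions shown: taken from left to right as drawn, either one is a 1,3-dipolar cycloaddition of a nitrile imine to an alkyne.

The single change between the two structures is the group on C1: a 2-thienyl ring in the 2-thienyl member, a methoxymethyl group in the methoxymethyl member. The left-hand side of each reaction holds two separate molecules. One of them is common to both members, a nitrile imine in which a methyl group stands on N7, N7 is joined to N4, and N4 is joined by a drawn triple bond to C5, which carries a fluorophenyl ring; N7 bears a formal negative charge and N4 a formal positive one. The other is a terminal alkyne with the triple bond C6-C1, hydrogen on C6 and the varied group on C1. The right-hand side of each reaction is one molecule, with N7, N4, C5, C6 and C1 in a ring of five atoms and no formal charges. Two bonds are new there, C5-C6 and N7-C1, and they close the ring. No bond between the labelled atoms is gone: C5-N4 and C6-C1, triple on the left-hand side, stand as ring bonds on the right-hand side. The group is attached directly to an atom whose bonds change. On the left-hand side it sits on C1 of the triple bond; on the right-hand side it sits on the same C1, which now holds the new bond N7-C1. The 2-thienyl ring is attached through the ring carbon next to sulfur, the methoxymethyl group through its methylene carbon, with the oxygen beyond it.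

Reactants and products keep their gas-phase structures, and the solvent model is applied to these in a single-point calculation; both reaction energies are defined alike: the difference between the separate, relaxed molecules of the two sides, with the left-hand side subtracted; two reaction energies within 1.0 kcal/mol of each other are too close to call; otherwise the more negative one is named as the lower; the four reaction energies are electronic energies, computed at B3LYP-D3(BJ)/def2-SVP. In the gas phase, -112.1 kcal/mol is computed as the reaction energy of the 2-thienyl member, -116.1 kcal/mol as that of the methoxymethyl member; the two differ by 4.0 kcal/mol, with the methoxymethyl member the lower. The 2-thienyl member has a reaction energy of -110.8 kcal/mol in a conductor-like polarizable continuum model of acetonitrile, the methoxymethyl member one of -114.2 kcal/mol, so that the methoxymethyl member lies 3.4 kcal/mol lower. Subtracting the 2-thienyl member's reaction energy from the methoxymethyl member's gives the energy of a formal exchange: the methoxymethyl member's reaction forwards, the 2-thienyl member's backwards. As the medium changes, the 2-thienyl member's reaction energy shifts by +1.3 kcal/mol, the methoxymethyl member's by +1.9 kcal/mol; that takes the difference from -4.0 kcal/mol to -3.4 kcal/mol: a change of 0.6 kcal/mol. For 114 pairs from 136 reactions of the class, one reaction energy shifts by 1.3 kcal/mol and a pair's difference by 0.6 kcal/mol (median sizes); in eight pairs out of ten the difference changes by 1.2 kcal/mol at most; of 87 pairs with a lower member in the gas phase, that member is still the lower in the conductor-like model of acetonitrile in 80, the other one in none, and the call is too close in 7; this pair is part of that count. If the pair is a new one of this class, estimate the difference in the conductor-like model of acetonitrile by the one in the gas phase; eight times out of ten the two lie within 1.2 kcal/mol; the ranking is kept in 80 of 87 ranked pairs; for a single reaction energy the median shift is 1.3 kcal/mol, two times the difference's 0.6 kcal/mol or more; the 1.2 kcal/mol reflects how the differences scatter, not how accurate the continuum model is. Carried over unchanged, this pair's difference would be off by 0.6 kcal/mol, within the 1.2 kcal/mol allowed; and the methoxymethyl member keeps the lower reaction energy from the gas phase to the conductor-like model of acetonitrile.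

How often such an estimate holds was counted on some computed cases of the class; for further cases it may hold less often.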